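Question: how high is the barrier for closing `C[C:4](C)=[CH:2][N:5]=[C:8]=O` to the bicyclic `CC1(C)C2C(=O)N21`, and how near does an estimate from related reactions come before anything is worked out for the case itself?

Two bonds form in this reaction: C2-C8 closes and C4-N5 closes. As drawn, nothing breaks. Which other reactions change the same bonds? That question is taken up once the case itself has been read.

The labelled reaction is `C[C:4](C)=[CH:2][N:5]=[C:8]=O>>C[C:4]1(C)[N:5]2[C:8](=O)[CH:2]21`. In the reactant, C4 bears two methyl groups and is double-bonded to C2. C2 is bonded to N5, and N5 is double-bonded to C8, which is double-bonded to oxygen in turn. The chain runs from C4 through C2 and N5 to C8. In the product, C2 is joined to C8 and C4 is joined to N5. The drawing then has two three-membered rings that meet along the bond from C2 to N5: one holds C4, the other holds C8 with its oxygen. C4-C2 drops to a single bond, and N5-C8 drops to a single bond as well. The reacting atoms are C4, C2, N5 and C8, and at the transition state they form a ring of four atoms.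

How much energy does this closure take? A convention comes before the numbers: barriers are counted from the minimum at the reactant end of the path; unless something else is named they are given in electronic energy, in the gas phase, at ωB97M-V/def2-TZVP//B3LYP-D3(BJ)/def2-SVP. For the climb from the open chain, the calculation finds a 65.7 kcal/mol barrier in electronic energy above the minimum at the reactant end of the path at ωB97M-V/def2-TZVP//B3LYP-D3(BJ)/def2-SVP in the gas phase. Where does the bicyclic product lie? The two ends of the path are separated by a reaction energy of 43.2 kcal/mol in electronic energy between the minima at the two ends of the path at ωB97M-V/def2-TZVP//B3LYP-D3(BJ)/def2-SVP in the gas phase.

Now back to the opening question: what can be said from related reactions alone, and by what are they related?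

The class is defined by the bonds that form and change their bond order (C2-C8 and C4-N5 form, and C4-C2 and C2-N5 and N5-C8 change their bond order), by one reactant molecule and by the RGD1 data set, computed anew at B3LYP-D3(BJ)/def2-SVP; nothing else is shared by rule. The numbers of the class are counted over the 37 reactions of this class from the RGD1 data set that we have computed anew, each with a path of our own that joins its two ends.

The anchor taken from this count is a median barrier of the class of 75.4 kcal/mol in electronic energy above the minimum at the reactant end of the path. Beside it stands a median reaction energy of the class of 43.3 kcal/mol in electronic energy. How does the card do for the present reaction? Here the class card's estimate of 75.4 kcal/mol for the barrier in electronic energy above the minimum at the reactant end of the path at ωB97M-V/def2-TZVP//B3LYP-D3(BJ)/def2-SVP in the gas phase, made without this reaction, came out 9.7 kcal/mol too high. How good is such an estimate over the whole count? The test of the card yields a mean absolute error of 14.7 kcal/mol for the card's own estimate of the barrier in electronic energy (the median of the other members), each member left out in turn.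

The lengths of the two forming bonds remain. What do the saddle points of the class look like? The count has a median C2-C8 length of 1.68 Å at the transition states of the class and a 90th-percentile C2-C8 length of 1.90 Å. For the other bond it has a median C4-N5 length of 2.06 Å and a 10th-percentile C4-N5 length of 1.83 Å. The optimised saddle point of this reaction has C2-C8 at 1.53 Å and C4-N5 at 2.14 Å at the transition state. For the bond from carbon to carbon, the class card's estimate of 1.68 Å for C2-C8 at the transition state, made without this reaction, came out 0.15 Å too long. For the bond from carbon to nitrogen, the class card's estimate of 2.06 Å for C4-N5 at the transition state, made without this reaction, came out 0.08 Å too short. Which of the two new bonds has come further at this point, and where on the path does it lie? To speak of progress a definition is needed: bond orders are Wiberg bond orders in the IAO basis, at B3LYP-D3(BJ)/def2-SVP. By that count, at the transition state, C4-N5 is less advanced than C2-C8, and the saddle point is central.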